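Take the reaction as drawn, `C[Si](C)(C)[C:5]#[N+:7][O-:1].C1[CH:2]=[CH:8]1>>C[Si](C)(C)[C:5]1=[N:7][O:1][C@@H:8]2C[C@H:2]12`, and ask which groups sit on or next to the reacting atoms. The step drawn here, read from left to right, is a 1,3-dipolar cycloaddition of a nitrile oxide to an alkene.

What do you have on the left? One molecule is `C[Si](C)(C)[C:5]#[N+:7][O-:1]`, a trimethylsilyl nitrile oxide. Its chain runs from silicon through C5 and N7 to O1. A trimethylsilyl group stands on C5, with three methyl groups on the silicon, and C5 bears nothing else beyond N7. C5-N7 is drawn as a triple bond. N7 carries a formal positive charge, and O1, at the end of the chain, a formal negative charge.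

And the other molecule? That is cyclopropene, `[CH:8]1=[CH:2]C1`, a ring of three carbons. C2 and C8 are the two alkene carbons, joined by a double bond, and each bears one hydrogen. The remaining ring atom is a methylene carbon, bonded to both C2 and C8.

Which bonds change? C5 meets C2, and O1 meets C8. Two bonds form: C5-C2 and O1-C8. C2-C8 drops to a single bond, and C5-N7 drops to a double bond. At the saddle point the reacting atoms C5, N7, O1, C8 and C2 form a ring of five atoms.

What is new in the product, `C[Si](C)(C)[C:5]1=[N:7][O:1][C@@H:8]2C[C@H:2]12`? You now have a five-membered ring of C5, N7, O1, C8 and C2, fused to the three-membered ring along C2-C8. C5 keeps its trimethylsilyl group, the formal charges are gone, and C2 and C8 each keep one hydrogen.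

Barriers from the separated molecules, in electronic energy, in the gas phase, on geometries optimised at B3LYP-D3(BJ)/def2-SVP. -6.8 kcal/mol: by so much this step's barrier moves from B3LYP/def2-SVP, 16.7 kcal/mol, to B3LYP-D3(BJ)/def2-SVP, 9.9 kcal/mol. In its class, 1,453 steps computed alike, the same change comes to -7.7 kcal/mol in the median and to between -9.1 kcal/mol and -6.3 kcal/mol in eight of ten: this step lies inside that span. What to allow for on a next step of this class computed alike: 1.4 kcal/mol around the barrier at B3LYP/def2-SVP with the class's median added, as in eight of ten or more of these steps. Held against this step: the sum, 9.0 kcal/mol, lies 0.9 kcal/mol from the barrier at B3LYP-D3(BJ)/def2-SVP, 9.9 kcal/mol: inside the allowance.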